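Eyes on the board, everyone: `[N-:9]=[N+:5]=[O:4].C[C:2]#[C:8]c1ccccc1Cl>>C[c:2]1[n:9][n:5][o:4][c:8]1-c1ccccc1Cl`. What sits at the reacting atoms? C2 carries a methyl group, and C8 carries a phenyl ring with a chlorine on the ring carbon next to the point of attachment. The step drawn here, read from left to right, is a 1,3-dipolar cycloaddition of nitrous oxide to an alkyne. What do you have on the left? Two molecules. Nitrous oxide is a chain of three atoms, O4, N5 and N9, with a formal plus on N5 and a formal minus on N9; both of its bonds are drawn double, and neither end carries a substituent. The alkyne has C2 and C8 joined by a triple bond. And on the right? One molecule, `C[c:2]1[n:9][n:5][o:4][c:8]1-c1ccccc1Cl`, which holds every atom of the two on the left and bears no formal charge. Which bonds are new? Two bonds form: O4-C8 and N9-C2. Which are gone? No connection between two atoms is lost: O4-N5, N5-N9 and C8-C2 stand in the product as ring bonds. Read the ring of five atoms from C2: N9, N5, O4, C8, and back to C2. Which ring atoms bear a substituent? C2 and C8, and no others. All energies are electronic energies in the gas phase; by reaction energy is meant the difference between the separate, relaxed molecules of the two sides; the geometries come from B3LYP-D3(BJ)/def2-SVP and stay the same at both levels. At B3LYP-D3(BJ)/def2-SVP this step's reaction energy is -42.0 kcal/mol; at B3LYP-D3(BJ)/def2-TZVP it is -36.0 kcal/mol, a shift of +6.0 kcal/mol. Within the class, over 119 counted steps, the median shift is +5.8 kcal/mol and eight of ten fall between +5.3 kcal/mol and +6.3 kcal/mol; this step is among those counted and lies inside that span. Given a further step of the class, the estimate of the reaction energy at B3LYP-D3(BJ)/def2-TZVP is the value at B3LYP-D3(BJ)/def2-SVP plus 5.8 kcal/mol, with a margin of 0.5 kcal/mol, as far as that span reaches from the median; such a margin covers the move from one level to the other and says nothing of the error left at the second. This step by the rule: -42.0 kcal/mol plus 5.8 kcal/mol comes to -36.2 kcal/mol, where B3LYP-D3(BJ)/def2-TZVP gives -36.0 kcal/mol, a gap of 0.2 kcal/mol, inside the margin; without the median shift the two values lie 6.0 kcal/mol apart.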